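`CO[C:2]1=[N:5][C@H:7](C2OCCO2)[CH2:6]1>>CO[C:2](/[N:5]=[CH:7]/C1OCCO1)=[CH2:6]`

`COC[C@@H:7]1[CH2:6][C:2](OC)=[N:5]1>>COC/[CH:7]=[N:5]/[C:2](OC)=[CH2:6]`

The two reactions shown share their class: either one, taken from left to right as drawn, is a four-electron ring opening of a 1-azetine.

One change between the two: the group on C7, a 1,3-dioxolan-2-yl group in the 1,3-dioxolan-2-yl member and a methoxymethyl group in the methoxymethyl member. Note for later: that first group is a five-membered ring with two oxygens, attached through the carbon between them. Each left-hand side is a four-membered ring with one nitrogen and three carbons. Its atoms in order are C2, N5, C7 and C6, with a double bond at C2-N5 and a methoxy group on C2. Each right-hand side is an open chain: C6 is a terminal methylene doubly bonded to C2, C2 is singly bonded to N5, and N5 is doubly bonded to C7. The bond changes are the same for both members. C6-C7 breaks, so the ring is gone. C6-C2 rises to a double bond, N5-C7 rises to a double bond, and C2-N5 drops to a single bond. The changed group stands directly on C7, an atom whose bonds change, on both sides. On the left, C7 is a ring carbon bonded to N5 and C6; on the right, it is the chain-end carbon double-bonded to N5.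

Both reaction energies are defined alike: the difference between the reactant and the product, each at its lowest located minimum, with the left-hand side subtracted; a difference of 1.0 kcal/mol or less is too close to call; above that, the lower reaction energy is the more negative or less positive one; in the solvent model no structure is relaxed again: reactants and products stand as optimised in the gas phase; the level B3LYP-D3(BJ)/def2-SVP and electronic energy are common to the four reaction energies.

Taken in the gas phase, the reaction energy is 4.5 kcal/mol in the 1,3-dioxolan-2-yl member's case and 0.9 kcal/mol in the methoxymethyl member's; the methoxymethyl member's reaction energy is the lower of the two, by 3.6 kcal/mol.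

The reaction energies in a conductor-like polarizable continuum model of toluene are 4.5 kcal/mol (the 1,3-dioxolan-2-yl member) and 1.3 kcal/mol (the methoxymethyl member); the two differ by 3.2 kcal/mol, with the methoxymethyl member the lower.

The difference, the methoxymethyl member's reaction energy less the 1,3-dioxolan-2-yl member's, is itself a reaction energy: that of a formal exchange, the methoxymethyl member's reaction run forwards and the 1,3-dioxolan-2-yl member's run backwards.

Between the gas phase and the conductor-like model of toluene the shifts in reaction energy are 0.0 kcal/mol for the 1,3-dioxolan-2-yl member, +0.4 kcal/mol for the methoxymethyl member; with its sign, the difference is -3.6 kcal/mol before and -3.2 kcal/mol after the change, 0.4 kcal/mol apart.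

From 264 reactions of this class 313 pairs were formed and counted: signs aside, the median is 0.5 kcal/mol for a reaction energy's shift and 0.2 kcal/mol for a difference's change, and 0.5 kcal/mol bounds the change in eight pairs out of ten; ranking is possible in the gas phase for 232 pairs: in the conductor-like model of toluene the ranking comes out the same in 225, opposite in none, too close to call in 7; this pair was itself counted.

If the pair is a new one of this class, the difference in the conductor-like model of toluene can be put equal to the one in the gas phase, a rule that is off by 0.5 kcal/mol or less eight times out of ten; in 225 of the 232 ranked pairs the lower member stays the same; the 0.2 kcal/mol of a difference compares with 0.5 kcal/mol for a reaction energy on its own: at least double; the accuracy of the continuum model is not what these counts test.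

The rule, applied to this pair, misses by 0.4 kcal/mol, within the 0.5 kcal/mol allowed; in the gas phase as in the conductor-like model of toluene, the lower reaction energy belongs to the methoxymethyl member.

How often such an estimate holds was counted on some computed cases of the class; for further cases it may hold less often.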